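`O=[N+]([O-])c1cccc([C:2]#[C:5][CH2:6][O:7][CH:8]=[CH2:1])c1`

Two bonds carry this rearrangement: C1-C2 forms and O7-C6 breaks. The starting molecule is `O=[N+]([O-])c1cccc([C:2]#[C:5][CH2:6][O:7][CH:8]=[CH2:1])c1`, a vinyl ether whose oxygen O7 is tied through the methylene carbon C6 to an alkyne, C5 and C2, and C2 bears the nitrophenyl ring. The product is `O=[N+]([O-])c1cccc([C:2]([CH2:1][CH:8]=[O:7])=[C:5]=[CH2:6])c1`.

What else has to move? Reading the two drawings side by side, four bonds adjust around the two main ones. C8-O7 rises to a double bond, which turns the ether oxygen into the oxygen of an aldehyde. C6-C5 rises to a double bond. C1-C8 drops to a single bond. C5-C2 drops to a double bond, and with C6-C5 it makes up the allene of the product. The atoms C1, C2, C5, C6, O7 and C8 are all involved, and at the transition state the reacting atoms form a ring of six atoms. The nitrophenyl group stays attached to C2 throughout and none of its own bonds is on the list.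

That leaves several things open. Where do C1 and C2 stand, and where do O7 and C6 stand, at chosen places along the way? Where on the path does the transition state lie? Does the bond change come in one stretch or in separate ones? How high is the top?

Two conventions are needed for what comes next. For the energies, the level is B3LYP-D3(BJ)/def2-SVP in the gas phase and the energies are given in electronic energy, unless something else is named; a barrier is counted from the minimum at the reactant end of the path. For the bonds, by bond order is meant the Wiberg bond order in the IAO basis.

Does the change split into separate episodes? In the calculation, along the path the bonds change in one stage.

Now to the climb, with the eye on the gap between the vinyl end C1 and the alkyne carbon C2, and on the link between the ether oxygen and its methylene carbon. The computed path shows that at 23% of the stretch of the path in which the bonds change the electronic energy at B3LYP-D3(BJ)/def2-SVP in the gas phase is 23.9 kcal/mol above the minimum at the reactant end of the path, with C1-C2 at 2.38 Å (bond order 0.15), O7-C6 at 1.64 Å (0.73).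

Where is the top of the path? By the computed profile, the transition state comes at 39% of the stretch of the path in which the bonds change. As for its character, judged by how far the bond changes have come, the transition state is central.

How far along does each of the two main bonds pass its midpoint? For the bond being made, C1-C2 is half changed at 52% of the stretch of the path in which the bonds change. For the bond being given up, O7-C6 is half changed at 40% of that stretch.

How high is the top? The path's own energies give a 28.3 kcal/mol barrier in electronic energy above the minimum at the reactant end of the path at B3LYP-D3(BJ)/def2-SVP in the gas phase. A single-point energy on the same geometries gives a 32.8 kcal/mol barrier in electronic energy above the minimum at the reactant end of the path at ωB97M-V/def2-TZVP//B3LYP-D3(BJ)/def2-SVP in the gas phase.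

What remains is the product end, where the things to look at are the new carbon-carbon link at C2 and the distance between O7 and the methylene carbon it has left. There, at 97% of the stretch of the path in which the bonds change the electronic energy at B3LYP-D3(BJ)/def2-SVP in the gas phase is 2.6 kcal/mol below the minimum at the reactant end of the path, with C1-C2 at 1.58 Å (bond order 0.92), O7-C6 at 2.41 Å (0.04).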